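On the left of `N[c:5]1[nH][n:1][cH:2][c:3]1O>>N[C:5]12N[N:1]1[CH:2]=[C:3]2O`, an amino group stands on C5 and a hydroxyl group on the neighbouring ring carbon C3. The steps classed with this one are steps that start from one molecule, taken from two public data sets and computed anew; they share one pattern of bonds with it: a carbon-nitrogen bond forms, an aromatic carbon-carbon bond becomes a double bond, an aromatic carbon-carbon bond becomes a single bond, two aromatic carbon-nitrogen bonds become single bonds and an aromatic nitrogen-nitrogen bond becomes a single bond. Membership goes by the changing bonds and by which of them share an atom, not by what else the molecule bears; the largest member has 10 non-hydrogen atoms.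

What is the reactant? It is a neutral five-membered aromatic ring of three carbons and two adjacent nitrogens. The ring runs through C5, C3, C2 and N1, and its fifth atom is a nitrogen that bears a hydrogen and is bonded to both C5 and N1. C2 carries a hydrogen; N1 carries none.

Which bonds change? C5 and N1 are unbonded in the reactant, with the hydrogen-bearing nitrogen lying between them, and C5-N1 forms. C5-C3 drops to a single bond, C3-C2 rises to a double bond and C2-N1 drops to a single bond.

What is new in the product? The new bond is shared by two rings: a three-membered ring closed with the hydrogen-bearing nitrogen, and a four-membered ring closed through C3 and C2, which holds the double bond. C5 now has four bonds to non-hydrogen atoms: the amino nitrogen, both ring nitrogens and C3. N1 bears three ring bonds, and the hydroxyl group sits on a carbon of the double bond.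

Both barriers are electronic energies in the gas phase, counted from the minimum at the reactant end of the path, on geometries from B3LYP-D3(BJ)/def2-SVP. The barrier of this step: 93.9 kcal/mol at B3LYP-D3(BJ)/def2-SVP; 89.9 kcal/mol at ωB97M-V/def2-TZVP; the move, -4.0 kcal/mol. The class's own record, 55 steps computed alike: a median move of -5.1 kcal/mol, eight of ten from -5.6 kcal/mol to -4.1 kcal/mol: this step lies over the upper end of that span. Take the barrier at B3LYP-D3(BJ)/def2-SVP of a next step computed alike and add the median of its class; the barrier at ωB97M-V/def2-TZVP should lie within 1.0 kcal/mol of that: eight of ten or more of the counted steps lay inside. If nothing is added, this step's barrier at B3LYP-D3(BJ)/def2-SVP is 4.0 kcal/mol off the one at ωB97M-V/def2-TZVP; the class's median added gives a sum of 88.8 kcal/mol, 1.1 kcal/mol away: outside the allowance. This step belongs to the 55 steps counted.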